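The ring of atoms in which the bonds change can be read from the reaction as drawn: `C=CC[N+:2](=[CH2:5])[O-:1].O=C1OC[CH:6]=[CH:8]1>>C=CC[N:2]1[CH2:5][C@H:6]2COC(=O)[C@H:8]2[O:1]1`. As drawn, from left to right, this step is a 1,3-dipolar cycloaddition of a nitrone to an alkene.

The left side holds two molecules. One is a nitrone with an allyl group on nitrogen: N2 bears that group and a formal positive charge, O1 bears a formal negative charge, and C5 is an unsubstituted methylene end, joined to N2 by a double bond. O1, N2 and C5 are the three atoms that the dipole brings to the ring. The other molecule is a five-membered unsaturated lactone, and its ring double bond, between C6 and C8, brings the two remaining atoms. Each of these alkene carbons bears one hydrogen; the carbonyl group of the lactone sits on C8, and the ring methylene group sits on C6. The right side holds one molecule, a bicyclic compound in which a five-membered isoxazolidine ring, made up of O1, N2, C5, C6 and C8, is fused to the lactone, with C6 and C8 shared between the two rings. Two bonds form: C5-C6 joins the methylene end of the nitrone to the alkene carbon that carries the ring methylene group, and O1-C8 joins the nitrone oxygen to the alkene carbon that carries the carbonyl group. C5-N2 drops to a single bond, and C6-C8 drops to a single bond. The formal charges on N2 and O1 are gone on the right, where C6 and C8 are drawn as stereocentres.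

For both reaction energies the reactant side's energy is taken off the product side's: a difference between the separate, relaxed molecules of the two sides; in this class two molecules become one; everything here is at B3LYP-D3(BJ)/def2-SVP in the gas phase, the geometries and harmonic frequencies too; each species counts as an ideal gas at 1 atm, 298.15 K. For this step the calculation gives a reaction energy of -27.2 kcal/mol in electronic energy and of -10.3 kcal/mol in free energy: its correction is +16.9 kcal/mol. +13.7 kcal/mol is the entropy term by itself: two freely moving molecules have become one, which trades translation and rotation for vibration; the remaining +3.2 kcal/mol of the correction comes from zero-point energy and thermal enthalpy. Class aside, over 22,021 computed steps in which two molecules become one, none larger than 28 non-hydrogen atoms, the median correction is +18.1 kcal/mol, four in five from +16.1 kcal/mol to +19.7 kcal/mol; for a step whose class is not counted, that gives: electronic reaction energy plus 18.1 kcal/mol, margin 2.0 kcal/mol. That count is mostly of cycloadditions, though, and a whole class of any kind can lie outside its margin, often at about 15 kcal/mol. Among 493 counted steps of this class the median correction is +17.5 kcal/mol; +16.6 kcal/mol to +18.5 kcal/mol holds four in five; the step told here stands inside that range. Knowing the class sharpens the estimate: add 17.5 kcal/mol to the electronic reaction energy of a further step to reach the one in free energy, margin 1.0 kcal/mol, that range's farthest reach from its median; the margins told here describe the correction's spread, not the reaction energy's accuracy. For this step the count of molecules alone leads to -9.1 kcal/mol, the calculation to -10.3 kcal/mol: a gap of 1.2 kcal/mol, inside the count's margin of 2.0 kcal/mol. The class's rule yields -27.2 kcal/mol plus 17.5 kcal/mol, that is -9.7 kcal/mol, and leaves 0.6 kcal/mol to the computed -10.3 kcal/mol: inside the class's margin of 1.0 kcal/mol; on this step the class's rule is the closer of the two.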